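No bond has to be made, and the one bond to break in `C[Si](C)(C)O[C@H:7]1[CH:5]=[CH:4][O:1]1>>C[Si](C)(C)O/[CH:7]=[CH:5]/[CH:4]=[O:1]` is O1-C7. The step drawn here, read from left to right, is a four-electron ring opening of a 2H-oxete.

What is the starting molecule? The reactant `C[Si](C)(C)O[C@H:7]1[CH:5]=[CH:4][O:1]1` is built on a four-membered ring of one oxygen and three carbons. O1 is the ring oxygen, singly bonded to both C4 and C7. C4 and C5 share the ring's double bond, and C5 and C7 share a single bond.

What sits at the reacting atoms? C7 is the saturated ring carbon. It carries one hydrogen and a trimethylsilyloxy group, joined through that group's oxygen, and with O1 and C5 this gives it four different neighbours. It is drawn with a defined configuration. C4 and C5 each carry one hydrogen. The silicon and its three methyl groups stand outside the labelled atoms, and none of their bonds is among those that change.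

Which bond is lost? O1-C7 breaks, and the ring opens there. This is the one bond that breaks. No bond forms between atoms that were apart in the reactant, and the other three changes all lie on bonds already drawn.

What happens to those three bonds? O1-C4 rises to a double bond. C4-C5 drops to a single bond. C5-C7 rises to a double bond.

What is new in the product? The product `C[Si](C)(C)O/[CH:7]=[CH:5]/[CH:4]=[O:1]` is an open chain. C4 is now an aldehyde carbon, bearing O1 as its carbonyl oxygen. C7 is now an alkene carbon and no longer a stereocentre. The new double bond C5-C7 is drawn trans, with the trimethylsilyloxy group and the aldehyde carbon on opposite sides.

Counted from the reactant at its lowest located minimum; in this class one molecule passes through the saddle point; all at B3LYP-D3(BJ)/def2-SVP in the gas phase, the geometries and harmonic frequencies too. Zero-point energy is what a molecule's vibrations keep at absolute zero; a barrier takes in its change from starting point to saddle point. The barrier goes from 9.8 kcal/mol in electronic energy to 8.7 kcal/mol with zero-point energy: by -1.1 kcal/mol. In the 212 reactions counted for this class the median correction is -1.8 kcal/mol, four in five from -2.0 kcal/mol to -1.3 kcal/mol. What to try on a further reaction of the class: take off 1.8 kcal/mol, allow a margin of 0.5 kcal/mol; at least four cases in five stayed inside that. Here: 8.0 kcal/mol with the median correction, 8.7 kcal/mol by the calculation: 0.7 kcal/mol apart, outside the margin.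

How often such an estimate holds was counted on some computed cases of the class; for further cases it may hold less often.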